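`COC(=O)[N:2]=[N+:5]=[N-:3].FC(F)(F)C[C:6]#[CH:7]>>COC(=O)[n:2]1[n:5][n:3][cH:7][c:6]1CC(F)(F)F`

`COC(=O)[N:2]=[N+:5]=[N-:3].COC(=O)OC[C:6]#[CH:7]>>COC(=O)OC[c:6]1[n:2](C(=O)OC)[n:5][n:3][cH:7]1`

The pair shown is made of two reactions of a single class: from left to right as drawn, a 1,3-dipolar cycloaddition of an azide to an alkyne each time.

The trifluoromethyl member and the methoxycarbonyloxy member start from the same azide: a methoxycarbonyl group on N2, with N5 and N3 strung out from it in a chain and N3 at the end. Each azide meets a terminal alkyne, with a hydrogen on C7 and a methylene carbon on C6. So the left-hand side is two separate molecules each time.

The right-hand side is one molecule each time, built around a five-membered ring of three nitrogens and two carbons. Two new bonds close that ring: N2-C6 forms and N3-C7 forms. Going round, the ring runs N2, N5, N3, C7, C6 and back to N2. No atom leaves. The triple bond between C6 and C7 is gone, and those two atoms are now ring neighbours. The open azide chain is gone as well, its three nitrogens now ring atoms.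

The one group that differs sits on the methylene carbon: a trifluoromethyl group in the trifluoromethyl member, a methoxycarbonyloxy group in the methoxycarbonyloxy member. On the left-hand side that methylene carbon stands between the group and C6, so the group is further off from the atoms whose bonds change, one atom removed from the alkyne carbon. On the right-hand side the same methylene carbon stands between the group and C6, now a ring carbon bonded to N2.

A difference of 1.0 kcal/mol or less is too close to call; above that, the lower reaction energy is the more negative or less positive one; what is compared throughout is the electronic reaction energy in the gas phase; the structures of reactants and products were optimised once, at B3LYP-D3(BJ)/def2-SVP, and both levels use them; for both members the reaction energy is taken between the separate, relaxed molecules of the two sides, right-hand side less left-hand side.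

At M06-2X/def2-TZVP the reaction energy of the trifluoromethyl member is -63.1 kcal/mol and that of the methoxycarbonyloxy member -64.5 kcal/mol; the two differ by 1.4 kcal/mol, with the methoxycarbonyloxy member the lower.

The trifluoromethyl member has a reaction energy of -66.9 kcal/mol at ωB97M-V/def2-TZVP, the methoxycarbonyloxy member one of -68.2 kcal/mol, so that the methoxycarbonyloxy member lies 1.3 kcal/mol lower.

On paper, the methoxycarbonyloxy member's reaction forwards and the trifluoromethyl member's backwards add up to an exchange, whose energy is the methoxycarbonyloxy member's reaction energy less the trifluoromethyl member's.

The step from M06-2X/def2-TZVP to ωB97M-V/def2-TZVP changes the reaction energy of the trifluoromethyl member by -3.8 kcal/mol and that of the methoxycarbonyloxy member by -3.7 kcal/mol; the difference between the two changes by 0.1 kcal/mol, from -1.4 kcal/mol to -1.3 kcal/mol.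

In this class, where 420 pairs of 327 reactions are counted, one reaction energy shifts by 3.4 kcal/mol and a pair's difference by 0.2 kcal/mol (median sizes); in eight pairs out of ten the difference changes by 0.4 kcal/mol at most; ranking is possible at M06-2X/def2-TZVP for 291 pairs: at ωB97M-V/def2-TZVP the ranking comes out the same in 268, opposite in none, too close to call in 23; this pair was itself counted.

In the case of one more pair from this class, carry the difference at M06-2X/def2-TZVP over unchanged; eight times out of ten the difference at ωB97M-V/def2-TZVP lies within 0.4 kcal/mol of that; of the 291 ranked pairs the ranking survives in 268; one reaction energy alone shifts by 3.4 kcal/mol in the median, at least double the 0.2 kcal/mol of a difference; the counts compare one setting with the other and give no verdict on either level.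

This pair's own difference changes by 0.1 kcal/mol between the two settings, within the rule's 0.4 kcal/mol; the ranking is the same both times: the methoxycarbonyloxy member lies lower at M06-2X/def2-TZVP and at ωB97M-V/def2-TZVP.

How often such an estimate holds was counted on some computed cases of the class; for further cases it may hold less often.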